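How high is the barrier of `O[C@H]1[CH2:9][C@H:1]2[NH:3][C@@H:7]12>>[H][H].O[C@H]1[CH:9]=[CH:1][N:3]=[CH:7]1`, and what does its transition state look like?

On first seeing these structures, the forecaster pictured a single cyclic elimination. Let us read the drawing the same way, atom by atom. C1, N3 and C7 make a three-membered ring. C1, C7, C9 and the carbon bearing the hydroxyl group make a four-membered ring, and C1-C7 is the bond that the two rings share. H9 is bonded to C9 and H3 is bonded to N3. H9-H3 forms, while C9-H9, C1-C7 and N3-H3 break. C9-C1 rises to a double bond, and N3-C7 rises to a double bond as well. The product ring has five atoms: C9, C1, N3, C7 and the hydroxyl carbon, and dihydrogen leaves as a molecule of its own. The reacting atoms H9, C9, C1, C7, N3 and H3 form a ring of six at the transition state.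

The forecaster reasoned that three electron pairs would shift around this ring in one move. It reasoned that the pattern should be that of thermal loss of dihydrogen from a dihydro ring. The forecaster judged such a loss to be costly, because a strong carbon-hydrogen bond and a strong nitrogen-hydrogen bond would both have to be largely broken before the bond between the hydrogens matured. It also expected the hydrogens to have to bend toward each other across the ring. The forecaster expected a counterweight from the opening of the small fused rings and from the new conjugated ring, and it reasoned that these would pull the barrier down.

For the geometry, the forecaster expected C1-C7 to be stretched well past its reactant length and short of severed. It expected the distance between the hydrogens to be clearly longer than in free dihydrogen. The forecaster reasoned that a strongly exothermic step and lagging hydrogen motions should balance in a central transition state.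

You asked two things. Take the look of the transition state now, and leave the height for the end.

The optimised saddle point has a single imaginary frequency of 1635i cm-1. Between the two hydrogens the structures along the path have an H9-H3 distance of 0.76 Å at the product end of the path and an H9-H3 distance of 1.02 Å at the transition state. The forecast of 1.05 Å for H9-H3 was 0.03 Å too long, which counts as a hit. The shared ring bond goes from a C1-C7 distance of 1.51 Å at the reactant end of the path to a C1-C7 distance of 1.91 Å at the transition state. The forecast of 2.05 Å for C1-C7 was 0.14 Å too long, which counts as a hit. Now the two bonds that give up the hydrogens. The carbon that holds H9 has a C9-H9 distance of 1.10 Å at the reactant end of the path and a C9-H9 distance of 1.55 Å at the transition state. The nitrogen that holds H3 has an N3-H3 distance of 1.02 Å at the reactant end of the path and an N3-H3 distance of 1.47 Å at the transition state.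

Lengths tell one part of the story, and bond orders tell another. Bond orders are Wiberg bond orders in the IAO basis and charges are IAO charges, at B3LYP-D3(BJ)/def2-SVP. The saddle point carries H9-H3 with a bond order of 0.47 at the transition state and C9-H9 with a bond order of 0.41. The bond order of C1-C7 at the transition state, 0.42, and that of N3-H3, 0.41, are about the same. On the two ring bonds that end up double, the saddle point shows C9-C1 with a bond order of 1.39 at the transition state and N3-C7 with a bond order of 1.41.

How far along is each bond, then? At the transition state, C9-H9 and N3-H3 are about equally far along, and C1-C7 and N3-H3 are about equally far along at the transition state. For the new bond, H9-H3 stands at 47% of its change in bond order at the transition state. On average the four forming and breaking bonds stand at 54% of their change in bond order. The blind forecast that the transition state would be central holds: the saddle point is central. Along the whole route, the path has a single stage, and along the path C9-H9 and N3-H3 change together.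

What moves as the molecule crosses the saddle point? Of the stretching of the four forming and breaking bonds in the imaginary mode, H9-H3 makes up 46%. For the shared ring bond, of the stretching of the four forming and breaking bonds in the imaginary mode, C1-C7 makes up 0%.

The charges on the two hydrogens are worth a look as well. The calculation has 0.12 e on H9 at the reactant end of the path beside 0.00 e on H9 at the transition state. The other hydrogen has 0.21 e on H3 at the reactant end of the path beside 0.00 e on H3 at the transition state.

That leaves the height you asked about. What follows is electronic energy at ωB97M-V/def2-TZVP on geometries from B3LYP-D3(BJ)/def2-SVP in the gas phase wherever nothing else is named, with each barrier counted from the minimum at the reactant end of the path. The step comes with a reaction energy of 5.1 kcal/mol in electronic energy between the minima at the two ends of the path at ωB97M-V/def2-TZVP//B3LYP-D3(BJ)/def2-SVP in the gas phase. At this level the step is uphill, so the forecaster's guess of a strongly exothermic step does not hold. For the climb itself, on the geometries optimised at B3LYP-D3(BJ)/def2-SVP, the saddle point's and those of the minima on both sides, the barrier in electronic energy above the minimum at the reactant end of the path in the gas phase comes to 82.5 kcal/mol at B3LYP-D3(BJ)/def2-SVP, 91.1 kcal/mol at M06-2X/def2-TZVP and 88.3 kcal/mol at ωB97M-V/def2-TZVP. The blind forecast of 48.0 kcal/mol for the barrier in electronic energy above the minimum at the reactant end of the path at ωB97M-V/def2-TZVP//B3LYP-D3(BJ)/def2-SVP in the gas phase was 40.3 kcal/mol too low.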